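`[N-:9]=[N+:4]=[O:1].CCOC(=O)/[CH:2]=[CH:8]/C`

On the alkene, the drawing places an ester group on C2 and a methyl group on C8, on opposite sides of the double bond C2-C8, with one hydrogen on each of these two carbons. The ester is an ethyl ester, and its carbonyl carbon is joined directly to C2. The partner is a chain of three atoms with O1 at one end, N9 at the other and N4 in the middle; N4 carries a formal positive charge and N9 a formal negative charge. The two reactants are `[N-:9]=[N+:4]=[O:1]` and `CCOC(=O)/[CH:2]=[CH:8]/C`, and the reaction as drawn is `[N-:9]=[N+:4]=[O:1].CCOC(=O)/[CH:2]=[CH:8]/C>>CCOC(=O)[C@H:2]1[O:1][N:4]=[N:9][C@@H:8]1C`. The step drawn here, read from left to right, is a 1,3-dipolar cycloaddition of nitrous oxide to an alkene.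

The reactant side holds two separate molecules, and the product side holds one, `CCOC(=O)[C@H:2]1[O:1][N:4]=[N:9][C@@H:8]1C`, which contains a ring of five atoms. Two bonds are new on the product side: O1-C2 forms at the oxygen end of the chain, and N9-C8 forms at its nitrogen end. C2-C8 drops to a single bond, and O1-N4 drops to a single bond. The ester group stands on the ring carbon bonded to oxygen, and the methyl group on the ring carbon bonded to nitrogen. The formal charges on N4 and N9 are absent from the product. C2 and C8 are drawn there as stereocentres, each with its configuration specified.

The class is one in which two molecules become one; energies, geometries and harmonic frequencies alike come from B3LYP-D3(BJ)/def2-SVP, gas phase; for both reaction energies the reactant side's energy is taken off the product side's: a difference between the separate, relaxed molecules of the two sides; free energies are for ideal gases at 298.15 K, each species at 1 atm. In electronic energy the reaction energy is -2.6 kcal/mol, in free energy 11.0 kcal/mol: this step's correction comes to +13.6 kcal/mol. The entropy term alone comes to +11.8 kcal/mol: the product is one molecule where two moved and turned freely, and that motion is now vibration; the rest of the correction, +1.8 kcal/mol, is zero-point energy and thermal enthalpy. Over 22,021 computed steps of every class in which two molecules become one (up to 28 non-hydrogen atoms), +18.1 kcal/mol is the median correction, and from +16.1 kcal/mol to +19.7 kcal/mol lie four in five; for a similar step of a class not counted here: add 18.1 kcal/mol to its electronic reaction energy; margin 2.0 kcal/mol. That count is mostly of cycloadditions, though, and a whole class of any kind can lie outside its margin, often at about 15 kcal/mol. Among 152 counted steps of this class the median correction is +14.3 kcal/mol; +13.6 kcal/mol to +15.3 kcal/mol holds four in five; the step told here stands at the lower end of that range. To estimate the reaction energy in free energy of a further step of this class, add 14.3 kcal/mol to its electronic reaction energy and allow 1.0 kcal/mol, as far as that range reaches from the median; what the margin covers is the correction's spread, not the error of a reaction energy. On this step, by the count of molecules alone, -2.6 kcal/mol plus 18.1 kcal/mol gives 15.5 kcal/mol, 4.5 kcal/mol from the computed 11.0 kcal/mol: outside the count's margin of 2.0 kcal/mol. With the class known, -2.6 kcal/mol plus 14.3 kcal/mol comes to 11.7 kcal/mol, which leaves 0.7 kcal/mol to the computed 11.0 kcal/mol, inside the class's margin of 1.0 kcal/mol; of the two the class's rule lands nearer.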